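`C[C@:1]1(C2CC2)[CH2:3][CH:5]=[N:6]1>>C/[C:1](C1CC1)=[N:6]\[CH:5]=[CH2:3]`

`C[C@@:1]1(c2ccncc2)[CH2:3][CH:5]=[N:6]1>>C/[C:1](c1ccncc1)=[N:6]\[CH:5]=[CH2:3]`

Taken from left to right as drawn, each of the two reactions is a four-electron ring opening of a 1-azetine.

The cyclopropyl member and the 4-pyridyl member share one framework on the left-hand side: a four-membered ring of three carbons and one nitrogen, with a carbon-nitrogen double bond in it. In both, C1 is joined to C3 and N6, C3 is joined to C5, and the double bond lies between C5 and N6. C1 also carries a methyl group and the group that varies. On the right-hand side of both stands an open chain with no four-membered ring, and C3 is now a methylene end. The C3-C1 bond breaks. C3-C5 rises to a double bond, N6-C1 rises to a double bond, and C5-N6 drops to a single bond. The one group changed from one member to the other sits on C1. In the cyclopropyl member it is a three-membered ring of carbons; in the 4-pyridyl member it is a six-membered ring with one nitrogen, joined through the carbon opposite that nitrogen. On the left-hand side the group stands directly on C1, an atom whose bonds change. On the right-hand side it stands on the same atom, now the carbon end of the N6-C1 double bond.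

Only the kind of energy changes; level and medium stay B3LYP-D3(BJ)/def2-SVP and the gas phase; reaction energies are ranked with their signs, the more negative being the lower, and not ranked at 1.0 kcal/mol or less apart; the structures of reactants and products were optimised once, at B3LYP-D3(BJ)/def2-SVP, and their harmonic frequencies come from that level too; one definition serves both members: right-hand side less left-hand side, taken between the reactant and the product, each at its lowest located minimum; free energy is meant at 298.15 K, with each molecule as an ideal gas at 1 atm.

In electronic energy the reaction energy of the cyclopropyl member is -10.3 kcal/mol and that of the 4-pyridyl member -11.7 kcal/mol; the 4-pyridyl member's reaction energy is the lower of the two, by 1.4 kcal/mol.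

The reaction energies in free energy are -12.6 kcal/mol (the cyclopropyl member) and -13.5 kcal/mol (the 4-pyridyl member); neither is named as the lower, since 0.9 kcal/mol is too close to call.

The difference, the 4-pyridyl member's reaction energy less the cyclopropyl member's, is what a formal exchange would cost or give: the 4-pyridyl member's reaction forwards together with the cyclopropyl member's backwards.

As the kind of energy changes, the cyclopropyl member's reaction energy shifts by -2.3 kcal/mol, the 4-pyridyl member's by -1.8 kcal/mol; the difference reads -1.4 kcal/mol in electronic energy and -0.9 kcal/mol in free energy and so changes by 0.5 kcal/mol.

For 313 counted pairs from 264 reactions of the class, this change of the kind of energy shifts a reaction energy by 1.5 kcal/mol and the difference within a pair by 0.4 kcal/mol, median sizes; in eight pairs out of ten the difference changes by at most 1.0 kcal/mol; of 232 pairs with a lower member in electronic energy, that member is still the lower in free energy in 198, the other one in none, and the call is too close in 34; the pairs counted for the class include this pair.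

If a further pair from the class is to be judged, the difference in electronic energy is kept as the estimate in free energy, with 1.0 kcal/mol either way covering eight cases out of ten; the ranking is kept in 198 of 232 ranked pairs; one reaction energy alone shifts by 1.5 kcal/mol in the median, at least double the 0.4 kcal/mol of a difference; what is measured is the change of the kind of energy, not the error of the harmonic treatment.

Held against that rule, this pair's difference changes by 0.5 kcal/mol, within the rule's 1.0 kcal/mol; in electronic energy the lower reaction energy belongs to the 4-pyridyl member; in free energy the call is too close.

How often such an estimate holds was counted on some computed cases of the class; for further cases it may hold less often.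

With the geometries unchanged, a better level, ωB97M-V/def2-TZVP, gives electronic reaction energies of -5.4 kcal/mol for the cyclopropyl member and -4.7 kcal/mol for the 4-pyridyl member. By those values the two reaction energies are too close to rank. In free energy, by the same corrections as above, they become -7.7 kcal/mol for the cyclopropyl member and -6.5 kcal/mol for the 4-pyridyl member, so there the cyclopropyl member has the lower reaction energy.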